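Two bonds are at stake in `CC(=O)[N:7]=[S@:1](c1ccc([N+](=O)[O-])cc1)[CH2:3][CH:4]=[CH2:6]>>CC(=O)[N:7]([CH2:6][CH:4]=[CH2:3])[S:1]c1ccc([N+](=O)[O-])cc1`: C6-N7 forms and C3-S1 breaks. I read the rest off the drawing. C4-C3 rises to a double bond. C6-C4 drops to a single bond, and so does S1-N7. The three-carbon chain stays intact: it hangs from S1 by C3 on the left and from N7 by C6 on the right. S1 keeps its nitrophenyl ring. N7 keeps its acetyl group.

As drawn, from left to right, this step is a [2,3] rearrangement of an allyl sulfilimine to an N-allyl sulfenamide.

Now I fix what I want to know. How high is the barrier of this step? How much energy does the whole step release? How far does each number differ from one level to the next?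

The geometries come first. The saddle point and the minima on both sides were optimised at B3LYP-D3(BJ)/def2-SVP. Every other level I take up is a single point on those geometries. The level is B3LYP-D3(BJ)/def2-SVP in the gas phase and the energies are given in electronic energy, unless something else is named; a barrier is counted from the reactant at its lowest located minimum.

I start at the geometry's own level. The calculation gives a barrier in electronic energy above the reactant at its lowest located minimum at B3LYP-D3(BJ)/def2-SVP in the gas phase that comes to 13.6 kcal/mol. For the whole step, I write down a reaction energy in electronic energy between the separate, relaxed molecules of the two sides at B3LYP-D3(BJ)/def2-SVP in the gas phase that comes to -31.5 kcal/mol. That barrier is my reference from here on.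

Now I change the functional and keep the basis set. This single point yields a barrier in electronic energy above the reactant at its lowest located minimum at PBE0-D3(BJ)/def2-SVP//B3LYP-D3(BJ)/def2-SVP in the gas phase that comes to 16.1 kcal/mol. Its partner for the whole step is a reaction energy in electronic energy between the separate, relaxed molecules of the two sides at PBE0-D3(BJ)/def2-SVP//B3LYP-D3(BJ)/def2-SVP in the gas phase that comes to -31.9 kcal/mol. Going from B3LYP-D3(BJ)/def2-SVP to PBE0-D3(BJ)/def2-SVP//B3LYP-D3(BJ)/def2-SVP, in electronic energy in the gas phase, raises the barrier, counted from the reactant at its lowest located minimum, by 2.5 kcal/mol.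

Next I take another functional, in two basis sets, one at a time. With the first, I get a barrier in electronic energy above the reactant at its lowest located minimum at M06-2X/6-31G(d)//B3LYP-D3(BJ)/def2-SVP in the gas phase that comes to 18.8 kcal/mol. The whole step comes out as a reaction energy in electronic energy between the separate, relaxed molecules of the two sides at M06-2X/6-31G(d)//B3LYP-D3(BJ)/def2-SVP in the gas phase that comes to -31.3 kcal/mol. Going from B3LYP-D3(BJ)/def2-SVP to M06-2X/6-31G(d)//B3LYP-D3(BJ)/def2-SVP, in electronic energy in the gas phase, raises the barrier, counted from the reactant at its lowest located minimum, by 5.2 kcal/mol.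

I move to the second basis set and note a barrier in electronic energy above the reactant at its lowest located minimum at M06-2X/def2-TZVP//B3LYP-D3(BJ)/def2-SVP in the gas phase that comes to 20.3 kcal/mol. Beside it I put a reaction energy in electronic energy between the separate, relaxed molecules of the two sides at M06-2X/def2-TZVP//B3LYP-D3(BJ)/def2-SVP in the gas phase that comes to -26.4 kcal/mol. Going from B3LYP-D3(BJ)/def2-SVP to M06-2X/def2-TZVP//B3LYP-D3(BJ)/def2-SVP, in electronic energy in the gas phase, raises the barrier, counted from the reactant at its lowest located minimum, by 6.7 kcal/mol.

Two functionals remain, both in the basis set I just used. I take them one after the other. The first has a barrier in electronic energy above the reactant at its lowest located minimum at ωB97X-D/def2-TZVP//B3LYP-D3(BJ)/def2-SVP in the gas phase that comes to 20.8 kcal/mol. For the whole step, it has a reaction energy in electronic energy between the separate, relaxed molecules of the two sides at ωB97X-D/def2-TZVP//B3LYP-D3(BJ)/def2-SVP in the gas phase that comes to -25.6 kcal/mol. Going from B3LYP-D3(BJ)/def2-SVP to ωB97X-D/def2-TZVP//B3LYP-D3(BJ)/def2-SVP, in electronic energy in the gas phase, raises the barrier, counted from the reactant at its lowest located minimum, by 7.2 kcal/mol.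

On to the last one. Here I read a barrier in electronic energy above the reactant at its lowest located minimum at ωB97M-V/def2-TZVP//B3LYP-D3(BJ)/def2-SVP in the gas phase that comes to 21.5 kcal/mol. The whole step stands at a reaction energy in electronic energy between the separate, relaxed molecules of the two sides at ωB97M-V/def2-TZVP//B3LYP-D3(BJ)/def2-SVP in the gas phase that comes to -24.9 kcal/mol. Going from B3LYP-D3(BJ)/def2-SVP to ωB97M-V/def2-TZVP//B3LYP-D3(BJ)/def2-SVP, in electronic energy in the gas phase, raises the barrier, counted from the reactant at its lowest located minimum, by 7.9 kcal/mol.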